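`C[n:2]1[n:3][n:8][c:1](-c2ccc(F)o2)[n:7]1`

A methyl group on N2 and a fluorinated furan ring on C1 are the groups at the reacting atoms of `C[n:2]1[n:3][n:8][c:1](-c2ccc(F)o2)[n:7]1>>C[N-:2][N+:7]#[C:1]c1ccc(F)o1.[N:3]#[N:8]`. The step drawn here, read from left to right, is a loss of dinitrogen from a 2-substituted tetrazole to a nitrile imine. The reactant is a five-membered ring of four nitrogens and one carbon, closed in the order N2, N3, N8, C1, N7. N3, N8 and N7 each carry no substituent. C1 is bonded to N7 and N8 in the ring and, outside it, to a furan carbon that stands next to the furan oxygen. The fluorine sits on the other carbon next to that oxygen. Two bonds break: C1-N8 and N2-N3. N3-N8 is the triple bond of the dinitrogen product. The other product is an open chain: the methyl group stands on N2, N2 is bonded to N7, and N7 is joined to C1 by a triple bond, with the furan ring on C1. This chain bears formal charges, minus on N2 and plus on N7; the reactant as drawn bears none. No structure was relaxed in a solvent model: each such model acts on the gas-phase geometries as they are; the barriers told here are electronic energies, all at B3LYP-D3(BJ)/def2-SVP; the zero of every barrier is the reactant at its lowest located minimum. This step has a barrier of 43.6 kcal/mol in the gas phase and one of 45.4 kcal/mol in a conductor-like polarizable continuum model of toluene; the shift with the change of medium is +1.8 kcal/mol. With 274 steps of this class counted, the median shift of the barrier is +1.7 kcal/mol; eight of ten lie between +0.6 kcal/mol and +2.0 kcal/mol; this step, itself counted, lies within that span. Where a further step of this class comes in, the estimate of the barrier in the conductor-like model of toluene is the value in the gas phase plus 1.7 kcal/mol; the margin that goes with the estimate is 1.1 kcal/mol, the span's greatest distance from the median; the margin takes up the spread of the shift: how near a continuum model comes to a real solvent is another matter; the margin of this class is larger than half of its median shift (1.1 kcal/mol against 1.7 kcal/mol): in eight of ten counted steps the barrier shifts the same way, by +0.6 kcal/mol at one end and +2.0 kcal/mol at the other. For the step at hand, 43.6 kcal/mol plus 1.7 kcal/mol gives 45.3 kcal/mol; in the conductor-like model of toluene the calculation finds 45.4 kcal/mol, so that 0.1 kcal/mol lies between the two, inside the margin; the barrier in the gas phase, left as it is, lies 1.8 kcal/mol from the value computed in the conductor-like model of toluene.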